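`CC(=O)/[C:8](C)=[S+:6]/[O-:5].FC[C:7]#[CH:1]`

Two bonds have to be made, C8-C7 and O5-C1, and as drawn none is broken outright: `CC(=O)/[C:8](C)=[S+:6]/[O-:5].FC[C:7]#[CH:1]>>CC(=O)[C@@:8]1(C)[S:6][O:5][CH:1]=[C:7]1CF`. C8-S6 drops to a single bond. C7-C1 is a triple bond on the left and a double bond on the right. As drawn, from left to right, this step is a 1,3-dipolar cycloaddition of a sulfine (a thiocarbonyl oxide) to an alkyne. This sulfine has two forms, and this step starts from the one with the larger group on carbon across from the oxygen; its barrier and reaction energy count from that form alone.

What has to be known is how high the saddle point lies on the way to that ring, and whether one number can stand for that height. Before any height can be quoted, the terms have to be fixed: unless something else is named, barriers are counted from the separated molecules and given in electronic energy, in the gas phase, at ωB97M-V/def2-TZVP//B3LYP-D3(BJ)/def2-SVP. For this saddle point the calculation finds a 23.5 kcal/mol barrier above the separated molecules, in electronic energy at ωB97M-V/def2-TZVP//B3LYP-D3(BJ)/def2-SVP in the gas phase.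

What does each further term of the energy bring? Zero-point energy is the vibrational energy that a molecule keeps even in its lowest state. With that term included, the same saddle point has a 24.7 kcal/mol barrier above the separated molecules, in electronic energy with zero-point energy at ωB97M-V/def2-TZVP//B3LYP-D3(BJ)/def2-SVP in the gas phase. Enthalpy comes next, and the calculation places a 23.9 kcal/mol barrier above the separated molecules, in enthalpy at ωB97M-V/def2-TZVP//B3LYP-D3(BJ)/def2-SVP in the gas phase. Free energy is the next kind to ask about, with a 38.2 kcal/mol barrier above the separated molecules, in free energy (harmonic, 1 atm) at ωB97M-V/def2-TZVP//B3LYP-D3(BJ)/def2-SVP in the gas phase. Once the low modes are treated after Grimme, the figure is a 38.2 kcal/mol barrier above the separated molecules, in free energy (low modes after Grimme, 1 atm) at ωB97M-V/def2-TZVP//B3LYP-D3(BJ)/def2-SVP in the gas phase. The standard state is the last thing to vary, and the harmonic treatment then comes to a 36.3 kcal/mol barrier above the separated molecules, in free energy (harmonic, 1 M) at ωB97M-V/def2-TZVP//B3LYP-D3(BJ)/def2-SVP in the gas phase. The same standard state with the Grimme treatment gives a 36.3 kcal/mol barrier above the separated molecules, in free energy (low modes after Grimme, 1 M) at ωB97M-V/def2-TZVP//B3LYP-D3(BJ)/def2-SVP in the gas phase.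

What do these terms do at the level of the geometries themselves? For zero-point energy, at B3LYP-D3(BJ)/def2-SVP in the gas phase, electronic energy with zero-point energy in place of electronic energy raises the barrier, counted from the separated molecules, by 1.2 kcal/mol. For enthalpy, at B3LYP-D3(BJ)/def2-SVP in the gas phase, enthalpy in place of electronic energy moves the barrier, counted from the separated molecules, by 0.4 kcal/mol: the two values count as about the same. For free energy, at B3LYP-D3(BJ)/def2-SVP in the gas phase, free energy (harmonic, 1 atm) in place of electronic energy raises the barrier, counted from the separated molecules, by 14.7 kcal/mol.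

Now keep the geometries and ask what the method alone does. One set of structures, the saddle point and the minima on both sides as optimised at B3LYP-D3(BJ)/def2-SVP, gives a barrier in electronic energy above the separated molecules in the gas phase of 13.3 kcal/mol at B3LYP-D3(BJ)/def2-SVP, 21.7 kcal/mol at B3LYP/6-31G(d), 12.7 kcal/mol at B3LYP-D3(BJ)/6-31G(d), 23.8 kcal/mol at M06-2X/def2-TZVP and 23.5 kcal/mol at ωB97M-V/def2-TZVP. Measured against the level of the geometries, in electronic energy in the gas phase, the change from B3LYP-D3(BJ)/def2-SVP to B3LYP/6-31G(d)//B3LYP-D3(BJ)/def2-SVP raises the barrier, counted from the separated molecules, by 8.4 kcal/mol. The next comparison is this: in electronic energy in the gas phase, the change from B3LYP-D3(BJ)/def2-SVP to B3LYP-D3(BJ)/6-31G(d)//B3LYP-D3(BJ)/def2-SVP moves the barrier, counted from the separated molecules, by 0.6 kcal/mol: the two values count as about the same. The remaining one runs the same way round: in electronic energy in the gas phase, the change from B3LYP-D3(BJ)/def2-SVP to M06-2X/def2-TZVP//B3LYP-D3(BJ)/def2-SVP raises the barrier, counted from the separated molecules, by 10.5 kcal/mol.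

Where does the step lead? Its end is `CC(=O)[C@@:8]1(C)[S:6][O:5][CH:1]=[C:7]1CF`, a five-membered ring that contains S6 and O5. The path closes with a reaction energy that comes to -54.2 kcal/mol between the minima at the two ends of the path, in electronic energy at B3LYP-D3(BJ)/def2-SVP in the gas phase. The calculation also reports a reaction energy that comes to -45.9 kcal/mol between the minima at the two ends of the path, in electronic energy at ωB97M-V/def2-TZVP//B3LYP-D3(BJ)/def2-SVP in the gas phase.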